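Student: If I swap the hydrogen on the migrating carbonyl carbon for a hydroxy group, what happens to the barrier and to the saddle point?

Tutor: Begin with what the drawings show. In the hydrogen member, `C=[C:5]([CH:4]=O)/[C:2](C)=[N:1]/N`, C4 is a carbonyl carbon bonded to C5 and carrying one hydrogen. C5 also bears a terminal methylene group and is bonded to C2. C2 carries a methyl group and is double-bonded to N1, which bears an amino group. In the product, `C=[C:5]=[C:2](C)[N:1](N)[CH:4]=O`, C4 sits on N1. Between the two drawings C4-N1 forms and C5-C4 breaks, C2-C5 rises to a double bond, and C2-N1 drops to a single bond. The reacting atoms make a ring of four atoms at the saddle point. The hydroxy member, `C=[C:5]([C:4](=O)O)/[C:2](C)=[N:1]/N`, differs only in the group on C4, a hydroxy group in place of the hydrogen. The change sits directly on the atom that both gains and gives up a bond.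

What would one expect from the structures alone? The forecaster pictured N1 attacking a carbonyl carbon that is partly bonded to two neighbours at once. It reasoned that the formyl carbon should be a good acceptor for the nitrogen. The forecaster argued that the lone pairs of the hydroxy oxygen would feed into the carbonyl group, so that C4 should accept the incoming nitrogen less readily. It also thought that the acidic hydrogen of the hydroxy group could lean toward a nitrogen in the reactant, and that this contact would steady the reactant more than the saddle point. The forecaster concluded that the formyl migration should have the lower barrier. It expected a moderate gap, since the core bonding change would be identical in both.

Now the energies, with the convention stated once: unless something else is named, an energy here is an electronic energy at B3LYP-D3/TZVP in the gas phase, and a barrier is counted from the reactant as the data set optimised it on its own. The energies are the RGD1 data set's own, at B3LYP-D3/TZVP; the set assigned each saddle point to its reaction with a trained classifier and reports no path followed from any of them at a DFT level; bond orders and charges are ours, at B3LYP-D3(BJ)/def2-SVP on the data set's geometries. On the two barriers, the calculation finds that the barrier in electronic energy at B3LYP-D3/TZVP in the gas phase (above the reactant as the data set optimised it on its own) of the hydroxy member lies 1.4 kcal/mol above that of the hydrogen member. On the ranking of the two barriers: the blind forecast that the hydrogen member would have the lower barrier holds: the barrier in electronic energy at B3LYP-D3/TZVP in the gas phase (above the reactant as the data set optimised it on its own) for the hydroxy member, 59.4 kcal/mol, is higher than that for the hydrogen member, 58.0 kcal/mol. On the size of the gap: the blind forecast of 3.0 kcal/mol for the gap by which the hydrogen member would lie below the other, both barriers taken in electronic energy at B3LYP-D3/TZVP in the gas phase (above the reactant as the data set optimised it on its own), came out 1.6 kcal/mol too large, which counts as a hit.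

Next, look at each saddle point. For what follows, charges are IAO charges and bond orders are Wiberg bond orders in the IAO basis, at B3LYP-D3(BJ)/def2-SVP on the data set's geometries. The group stands on C4. The charge on that atom is the natural thing to ask about, and the calculation finds that the charge on C4 at the transition state of the hydroxy member, 0.52 e, is more positive than that at the transition state of the hydrogen member, 0.26 e. The two bonds at C4 come next. The calculation gives lengths of 1.56 Å for C4-N1 and 2.10 Å for C5-C4 at the transition state of the hydrogen member, and lengths of 1.53 Å for C4-N1 and 2.07 Å for C4-C5 at the transition state of the hydroxy member. On the share of change in each bond, at the transition state of the hydrogen member, C4-N1 and C5-C4 are about equally far along. Across the pair, the two members are about the same in the C4-N1 distance, the charge on C5 and the charge on N1, all at the transition state. On the position of the saddle point, the transition state is late in both members. Finally, set the product side beside the reactant side: the reaction energy in electronic energy at B3LYP-D3/TZVP in the gas phase (between the molecules of the two sides, each as the data set optimised it on its own) for the hydroxy member, 18.2 kcal/mol, is higher than that for the hydrogen member, 11.3 kcal/mol.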